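Let us begin with what stands on the board. The azide `N#CC[N:6]=[N+:9]=[N-:8]` carries a cyanomethyl group on N6, then comes the central N9, and N8 is the free end of the chain. The alkene `[CH2:2]=[CH:5]C(=O)NC` has an unsubstituted methylene end, C2, and next to it C5, which bears the N-methyl amide group. In the product `CNC(=O)[C@H:5]1[CH2:2][N:6](CC#N)[N:9]=[N:8]1` a ring of five atoms is drawn, in which C5 keeps its amide and N6 keeps its cyanomethyl group. Two bonds form, N6-C2 and N8-C5. The bond C2-C5 drops to a single bond, and so does N6-N9. In the calculation the amide's carbonyl group lies s-cis to the reacting C2-C5 double bond in the transition state, and the reacting atoms form a ring of five atoms there.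

What would one say about the energies with nothing but these drawings? The forecaster reasoned that the amide on C5 pulls electron density out of the alkene, which should make it a readier partner for N8, probably a mistaken choice of atom, since the azide's nucleophilic end is N6. It thought that the cyanomethyl group on N6 weakens the azide as a donor and should take back part of that gain. The forecaster mistakenly judged the orbital match of this orientation to be the poorer of the two possible ones (it is the better, joining the nucleophilic N6 to the electrophilic C2), so on that mistaken premise the climb should come out somewhat above that of the best orientation. The s-cis amide was expected to keep its conjugation at little cost. For the reaction energy, the forecaster reasoned that two pi bonds are traded for two sigma bonds, and that the lost conjugation between alkene and amide should trim the release.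

Now we need a convention for our energies: energies are given in electronic energy at ωB97M-V/def2-TZVP//B3LYP-D3(BJ)/def2-SVP in the gas phase, unless something else is named, and a barrier is counted from the separated molecules. For our saddle point the calculation finds a barrier of 14.3 kcal/mol in electronic energy above the separated molecules at ωB97M-V/def2-TZVP//B3LYP-D3(BJ)/def2-SVP in the gas phase. On the height of the climb, the blind forecast of 19.0 kcal/mol for the barrier in electronic energy above the separated molecules at ωB97M-V/def2-TZVP//B3LYP-D3(BJ)/def2-SVP in the gas phase was 4.7 kcal/mol too high. The ring itself lies at a -35.5 kcal/mol reaction energy in electronic energy between the separate, relaxed molecules of the two sides at ωB97M-V/def2-TZVP//B3LYP-D3(BJ)/def2-SVP in the gas phase. The blind forecast of -33.0 kcal/mol for the reaction energy in electronic energy between the separate, relaxed molecules of the two sides at ωB97M-V/def2-TZVP//B3LYP-D3(BJ)/def2-SVP in the gas phase was 2.5 kcal/mol too high.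

That one barrier is a choice among several, all for the same saddle point. We keep the geometries and swap the level: with the saddle point and the minima on both sides kept as optimised at B3LYP-D3(BJ)/def2-SVP, the barrier in electronic energy above the separated molecules in the gas phase comes to 8.8 kcal/mol at B3LYP-D3(BJ)/def2-SVP, 11.1 kcal/mol at M06-2X/6-31G(d), 12.5 kcal/mol at ωB97X-D/def2-SVP, 16.8 kcal/mol at ωB97X-D/def2-TZVP and 14.3 kcal/mol at ωB97M-V/def2-TZVP. Set against the geometry's own level, in electronic energy in the gas phase, the change from B3LYP-D3(BJ)/def2-SVP to M06-2X/6-31G(d)//B3LYP-D3(BJ)/def2-SVP raises the barrier, counted from the separated molecules, by 2.3 kcal/mol. Next, in electronic energy in the gas phase, the change from B3LYP-D3(BJ)/def2-SVP to ωB97X-D/def2-SVP//B3LYP-D3(BJ)/def2-SVP raises the barrier, counted from the separated molecules, by 3.7 kcal/mol. Then, in electronic energy in the gas phase, the change from B3LYP-D3(BJ)/def2-SVP to ωB97X-D/def2-TZVP//B3LYP-D3(BJ)/def2-SVP raises the barrier, counted from the separated molecules, by 8.0 kcal/mol.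

The medium comes at the end. For toluene, going from the gas phase to a conductor-like polarizable continuum model of toluene at B3LYP-D3(BJ)/def2-SVP, in electronic energy, raises the barrier, counted from the separated molecules, by 1.8 kcal/mol, while going from the gas phase to the SMD (solvation model based on density) continuum model of toluene at B3LYP-D3(BJ)/def2-SVP, in electronic energy, moves the barrier, counted from the separated molecules, by 0.4 kcal/mol, which counts as about the same. For acetonitrile, going from the gas phase to a conductor-like polarizable continuum model of acetonitrile at B3LYP-D3(BJ)/def2-SVP, in electronic energy, raises the barrier, counted from the separated molecules, by 3.4 kcal/mol. And finally, going from the gas phase to the SMD (solvation model based on density) continuum model of acetonitrile at B3LYP-D3(BJ)/def2-SVP, in electronic energy, raises the barrier, counted from the separated molecules, by 2.0 kcal/mol.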